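On both sides of the step the gold atom keeps its carbene ligand, whose carbene carbon sits between the two nitrogens of a five-membered ring, and the benzene ring keeps its ether chain, which ends in a five-membered imide ring. Drawn in full, the step is `[Au+:7]<-1(<-[CH:4]#[C:2]1C[NH:5][C:1](=[O:3])c1ccccc1[O:6]CCN1C(=O)C=CC1=[O:8])<-[C]1N(C(C)C)C=CN1C(C)C>>[Au:7](<-[C]1N(C(C)C)C=CN1C(C)C)/[CH:4]=[C:2]1/[O:3][C:1](c2ccccc2[O:6]CCN2C(=O)C=CC2=[O:8])=[NH+:5]C1`

The step is the attack of an amide oxygen on an alkyne bound to gold. An arrow in the drawing shows a ligand atom that lends electrons to the metal, and neighbouring carbons with arrows are held side-on as one unit. The origin of both geometries and energies is OrbMol v2, a neural network potential. At the start Au7 carries a diisopropyl imidazolylidene carbene. The alkyne joins C4, which carries one hydrogen, to C2, which carries a methylene group leading to the amide nitrogen. That nitrogen carries H5, and C1 carries O3 and the benzene ring. O6 links that ring to the ether chain, and O8 is a carbonyl oxygen of the imide ring. The whole is a singly charged cation, taken without a counterion.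

As the drawing has it, C2-O3 forms while Au7-C2 breaks. At the finish C2, O3, C1, the nitrogen and the methylene carbon make up a five-membered ring. C2 is doubly bonded to C4, C1-O3 has dropped to a single bond, gold sits on C4, and the drawing places the positive charge on the nitrogen, which is doubly bonded to C1. The drawing gives the two ends and leaves the top unseen. How far has gold travelled from C2 at the top, and how far apart are C2 and O3 there? How much of the alkyne survives at that point? Which oxygen lies nearest H5 at each stage?

The atoms of the changing bonds come first. Au7-C2 goes from 2.26 Å through 2.67 Å at the top to 3.00 Å. At the top C2-O3 is 2.12 Å, at the finish 1.46 Å. The atoms around them come next. At the outset Au7-C4 is 2.20 Å, at the top 2.10 Å, at the finish 2.04 Å. C4-C2 comes to 1.25 Å at the top, against 1.22 Å at the outset and 1.31 Å at the finish. O3-C1 goes from 1.22 Å through 1.24 Å at the top to 1.30 Å. The angle Au7-C4-C2 reads 103° at the top, against 77° at the outset and 125° at the finish. The last readings follow H5, which stays on the nitrogen throughout. H5···O6 measures 2.0 Å at the top, against 1.9 Å at the outset and 2.1 Å at the finish. H5···O8 reads 2.6 Å at the top, against 2.4 Å at the outset and 1.9 Å at the finish.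

OrbMol v2 approximates ωB97M-V/def2-TZVPD; a small network taught at this level on like steps corrected the electronic energies. What does the passage from outset to top cost, and where does the finish stand against the outset? Barriers count from the starting form, as gas-phase electronic energy. The step takes a climb of 6.2 kcal/mol to the saddle point. The path started from one starting conformer. The step ends 14.3 kcal/mol below its start, and the finish faces a barrier that comes to 20.5 kcal/mol for the way back.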